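`C[C:8](=[CH2:5])[C:4](F)=[CH2:3].COC(=O)[CH:1]=[O:9]`

Notes to self: six cycloadditions, one diene, six aldehydes.

Start with what sits on the reacting atoms. The diene is always `[CH2:5]=[C:8](C)[C:4](=[CH2:3])F`, with fluorine on C4 and a methyl group on C8, while C3 and C5 are bare methylene ends. The partner is an aldehyde: C1 is the carbonyl carbon, O9 its oxygen, and C1 carries one hydrogen plus the group that varies. For the methoxycarbonyl member the whole step is `C[C:8](=[CH2:5])[C:4](F)=[CH2:3].COC(=O)[CH:1]=[O:9]>>COC(=O)[C@@H:1]1[CH2:5][C:8](C)=[C:4](F)[CH2:3][O:9]1`. C5-C1 forms and C3-O9 forms, so a ring of six atoms closes. C8-C4 rises to a double bond, while C5-C8, C4-C3 and C1-O9 each drop to a single bond. In the drawn product `COC(=O)[C@@H:1]1[CH2:5][C:8](C)=[C:4](F)[CH2:3][O:9]1` the ring holds O9 and five carbons, with O9 between C1 and C3, and the fluorine and methyl stay on C4 and C8.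

All the variation therefore sits directly on C1, a reacting atom. The aldehydes, in the order I want to keep: methoxycarbonyl `COC(=O)[CH:1]=[O:9]`, cyclopropyl `[O:9]=[CH:1]C1CC1`, ethyl `CC[CH:1]=[O:9]`, methyl `C[CH:1]=[O:9]`, methoxymethyl `COC[CH:1]=[O:9]`, trifluoromethyl `[O:9]=[CH:1]C(F)(F)F`. Three of these groups hold just carbon and hydrogen: ethyl, methyl and cyclopropyl, the cyclopropyl group bringing a three-membered ring attached to C1 at one corner. Methoxymethyl puts an oxygen on the carbon bound to C1. Trifluoromethyl has three fluorines on that carbon. Methoxycarbonyl has a second carbonyl bound directly to C1, and its carbon bears a methoxy group.

Now the forecast made from the structures alone. The forecaster reasoned that the filled orbital of the diene would feed the empty orbital of the carbon-oxygen double bond. Whatever drew density away from C1 should lower that orbital and the barrier, and whatever pushed density toward C1 should raise it. The forecaster expected that the trifluoromethyl group would give the lowest barrier, with three fluorines pulling on C1. The forecaster judged that the ester group would come next, with conjugative withdrawal a little weaker than that pull. The methoxymethyl group should give a barrier below the plain alkyl groups, with its oxygen exerting a weak inductive pull. Methyl would be the least donating of the alkyl groups, and ethyl would donate slightly more. The forecaster thought that the bent bonds of cyclopropyl would push density onto C1 and give the highest barrier of the six.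

Time for numbers. Convention for everything below: unless something else is named, an energy here is an electronic energy at ωB97M-V/def2-TZVP on geometries from B3LYP-D3(BJ)/def2-SVP in the gas phase, and a barrier is counted from the separated molecules.

Before the barriers, the reaction energy of each member. In rising order of the reaction energy in electronic energy between the separate, relaxed molecules of the two sides at ωB97M-V/def2-TZVP//B3LYP-D3(BJ)/def2-SVP in the gas phase: the trifluoromethyl member, -34.9 kcal/mol; the methoxycarbonyl member, -31.9 kcal/mol; the methoxymethyl member, -28.3 kcal/mol; the methyl member, -26.3 kcal/mol, and the ethyl member, -26.1 kcal/mol, about the same; the cyclopropyl member, -23.6 kcal/mol.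

Laid against the barriers, those values make a line. Across the series the barrier in electronic energy above the separated molecules at ωB97M-V/def2-TZVP//B3LYP-D3(BJ)/def2-SVP in the gas phase goes up as the reaction energy in electronic energy between the separate, relaxed molecules of the two sides at ωB97M-V/def2-TZVP//B3LYP-D3(BJ)/def2-SVP in the gas phase goes up. A line through the 6 members gives the barrier in electronic energy above the separated molecules at ωB97M-V/def2-TZVP//B3LYP-D3(BJ)/def2-SVP in the gas phase a slope of 1.3 kcal/mol per kcal/mol against the reaction energy in electronic energy between the separate, relaxed molecules of the two sides at ωB97M-V/def2-TZVP//B3LYP-D3(BJ)/def2-SVP in the gas phase, with r squared 0.94 and a scatter of 1.2 kcal/mol.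

Now a test: take the trifluoromethyl member out and refit. A line against the reaction energy in electronic energy between the separate, relaxed molecules of the two sides at ωB97M-V/def2-TZVP//B3LYP-D3(BJ)/def2-SVP in the gas phase that was fitted without the trifluoromethyl member puts the barrier in electronic energy above the separated molecules at ωB97M-V/def2-TZVP//B3LYP-D3(BJ)/def2-SVP in the gas phase of that member at 14.9 kcal/mol, which came out 3.1 kcal/mol too low.

On to the six barriers themselves. The blind forecast that the barriers would rise in the order the trifluoromethyl member, the methoxycarbonyl member, the methoxymethyl member, the methyl member, the ethyl member and the cyclopropyl member holds as far as the calculation tells them apart: in rising order of the barrier in electronic energy above the separated molecules at ωB97M-V/def2-TZVP//B3LYP-D3(BJ)/def2-SVP in the gas phase: the trifluoromethyl member, 18.0 kcal/mol; the methoxycarbonyl member, 19.2 kcal/mol; the methoxymethyl member, 23.8 kcal/mol; the methyl member, 28.9 kcal/mol, and the ethyl member, 29.2 kcal/mol, about the same; the cyclopropyl member, 30.5 kcal/mol. The span across the six comes to a range of 12.5 kcal/mol between the lowest and the highest value of the barrier in electronic energy above the separated molecules at ωB97M-V/def2-TZVP//B3LYP-D3(BJ)/def2-SVP in the gas phase in the series. A second span stands beside it, a range of 14.1 kcal/mol between the lowest and the highest value of the barrier in electronic energy above the separated molecules at B3LYP-D3(BJ)/def2-SVP in the gas phase in the series.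

Does the reaction energy go along with the barrier here?

Among the six members, in every pair that differs in both, the lower barrier in electronic energy above the separated molecules at ωB97M-V/def2-TZVP//B3LYP-D3(BJ)/def2-SVP in the gas phase goes with the lower reaction energy between the separate, relaxed molecules of the two sides.

Now the geometries of the saddle points. The optimised structures have C5-C1 at 2.03 Å and C3-O9 at 2.03 Å at the transition state of the methoxycarbonyl member, then C5-C1 at 1.98 Å and C3-O9 at 2.05 Å at the transition state of the cyclopropyl member. The same pair of distances gives C5-C1 at 1.97 Å and C3-O9 at 2.09 Å at the transition state of the ethyl member, then C5-C1 at 1.99 Å and C3-O9 at 2.06 Å at the transition state of the methyl member. The remaining two have C5-C1 at 1.95 Å and C3-O9 at 2.12 Å at the transition state of the methoxymethyl member and C5-C1 at 1.95 Å and C3-O9 at 2.20 Å at the transition state of the trifluoromethyl member.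

Does the C3-O9 distance at the transition state go along with the barrier?

Among the six members, in eight of the ten pairs that differ in both, the lower barrier in electronic energy above the separated molecules at ωB97M-V/def2-TZVP//B3LYP-D3(BJ)/def2-SVP in the gas phase goes with the longer C3-O9 distance at the transition state, in the other two with the shorter; in four further pairs the barrier differs though that distance does not.

Next, how far each new bond has come. For this part, bond orders are Wiberg bond orders in the IAO basis, at B3LYP-D3(BJ)/def2-SVP. Three members will do for my purposes. C5-C1 has made 47% of its change in bond order at the transition state of the methoxycarbonyl member, and C3-O9 has made 37% of its change in bond order. C5-C1 has made 51% of its change in bond order at the transition state of the cyclopropyl member, and C3-O9 has made 36% of its change in bond order. C5-C1 has made 50% of its change in bond order at the transition state of the trifluoromethyl member, and C3-O9 has made 27% of its change in bond order.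

On where the saddle point sits along the path, the transition state of the trifluoromethyl member is early, while the transition state of the cyclopropyl member is central.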